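Bonds to make and break in `O=[C:2]=[CH:7]/[CH:6]=[CH:9]\[CH:3]=[CH:5]\Cl>>O=[C:2]1[CH:7]=[CH:6][CH:9]=[CH:3][C@@H:5]1Cl`: C2-C5 forms. As drawn, from left to right, this step is a six-electron ring closure of a dienylketene to a cyclohexa-2,4-dienone.

The reactant is an open chain with a ketene at one end: C2 carries the oxygen and is double-bonded to C7. At the other end stands C5, which carries the chlorine and one hydrogen and is double-bonded to C3. Between these ends, C6 and C9 share a double bond, drawn cis, with C7 and C3 on the same side of it. The drawing breaks no bond outright; the double bonds move instead. C2-C7 drops to a single bond, C6-C9 drops to a single bond, and C3-C5 drops to a single bond. C7-C6 rises to a double bond, and C9-C3 rises to a double bond. The product is a six-membered cyclic ketone. Its carbonyl carbon is C2, and its neighbour C5 now has four single bonds, to C2, C3, chlorine and hydrogen, and is drawn as a stereocentre of one configuration.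

By reaction energy is meant the difference between the minima at the two ends of the path; both levels are run on one set of geometries, from B3LYP-D3(BJ)/def2-SVP; the energies are electronic, in the gas phase. For this step the calculation gives a reaction energy of -24.0 kcal/mol at B3LYP-D3(BJ)/def2-SVP and of -22.0 kcal/mol at B3LYP-D3(BJ)/def2-TZVP: the reaction energy shifts by +2.0 kcal/mol. For this class (67 counted steps), shifts run from +2.2 kcal/mol to +3.1 kcal/mol in eight cases of ten, with a median of +2.7 kcal/mol; this step is among those counted and lies under that span. As to a further step of the class, the class's rule gives that step's reaction energy at B3LYP-D3(BJ)/def2-TZVP as the one at B3LYP-D3(BJ)/def2-SVP plus 2.7 kcal/mol; 0.5 kcal/mol is the margin, that span's farthest reach from its median; such a margin covers the move from one level to the other and says nothing of the error left at the second. This step by the rule: -24.0 kcal/mol plus 2.7 kcal/mol comes to -21.3 kcal/mol, against -22.0 kcal/mol at B3LYP-D3(BJ)/def2-TZVP, a gap of 0.7 kcal/mol, outside the margin.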